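`CC[c:9]1o[cH:4][cH:7][cH:2]1.Fc1cc(F)cc([CH:6]=[O:8])c1`

The ethyl group sits on C9 of the five-membered ring of `CC[c:9]1o[cH:4][cH:7][cH:2]1`, next to the ring oxygen, and C4, on the other side of that oxygen, bears a hydrogen. In `Fc1cc(F)cc([CH:6]=[O:8])c1` the aldehyde carbon C6 carries a phenyl ring with two fluorine atoms, and O8 is the carbonyl oxygen. The step as drawn is `CC[c:9]1o[cH:4][cH:7][cH:2]1.Fc1cc(F)cc([CH:6]=[O:8])c1>>CC[C@:9]12O[C@H:4]([CH:7]=[CH:2]1)[C@@H:6](c1cc(F)cc(F)c1)[O:8]2`.

As drawn, from left to right, this step is a hetero-Diels-Alder reaction of a diene with a heterodienophile.

Two bonds form, C4-C6 and C9-O8. In the drawn product C7-C2 rises to a double bond, while C4-C7, C2-C9 and C6-O8 each drop to a single bond. At the exo transition state the reacting atoms form a ring of six atoms.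

How hard should this be? The forecaster reasoned that the ring had to give up its aromatic stabilization and that the strong carbon-oxygen double bond had to be spent. It also thought the aldehyde would lose its conjugation with the aryl ring. A carbonyl partner should be a poor one for this ring, so the forecaster expected a hard climb. The forecaster judged that the ethyl group and the two fluorine atoms would suit the two partners to each other, and it expected this pairing to put the barrier a little under that of an unactivated alkene. For the end of the path the forecaster reasoned that the two new sigma bonds and the attraction between the fragments would roughly offset the losses in the ring and the carbonyl group. It expected the product to lie slightly below the reactants in electronic energy.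

The level is ωB97M-V/def2-TZVP//B3LYP-D3(BJ)/def2-SVP in the gas phase, the energies are given in electronic energy and a barrier is counted from the separated molecules, unless something else is named. The calculation gives a 20.6 kcal/mol barrier in electronic energy above the separated molecules at ωB97M-V/def2-TZVP//B3LYP-D3(BJ)/def2-SVP in the gas phase. Concerning the barrier, the blind forecast of 26.0 kcal/mol for the barrier in electronic energy above the separated molecules at ωB97M-V/def2-TZVP//B3LYP-D3(BJ)/def2-SVP in the gas phase was 5.4 kcal/mol too high.

The same saddle point can be quoted in other kinds of energy. The first step away from the bare value brings a 21.8 kcal/mol barrier in electronic energy with zero-point energy above the separated molecules at ωB97M-V/def2-TZVP//B3LYP-D3(BJ)/def2-SVP in the gas phase. Next stands a 21.2 kcal/mol barrier in enthalpy above the separated molecules at ωB97M-V/def2-TZVP//B3LYP-D3(BJ)/def2-SVP in the gas phase. The thermal treatment then yields a 35.0 kcal/mol barrier in free energy (harmonic, 1 atm) above the separated molecules at ωB97M-V/def2-TZVP//B3LYP-D3(BJ)/def2-SVP in the gas phase.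

The treatment of low modes after Grimme gives each vibration an entropy between that of a harmonic oscillator and that of a free rotor, closer to the rotor the softer the vibration, and it leaves zero-point energy and enthalpy harmonic. This treatment yields a 36.2 kcal/mol barrier in free energy (low modes after Grimme, 1 atm) above the separated molecules at ωB97M-V/def2-TZVP//B3LYP-D3(BJ)/def2-SVP in the gas phase. A change of standard state gives a 33.1 kcal/mol barrier in free energy (harmonic, 1 M) above the separated molecules at ωB97M-V/def2-TZVP//B3LYP-D3(BJ)/def2-SVP in the gas phase. With both changes the step shows a 34.3 kcal/mol barrier in free energy (low modes after Grimme, 1 M) above the separated molecules at ωB97M-V/def2-TZVP//B3LYP-D3(BJ)/def2-SVP in the gas phase.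

The count can also start from the complex that the two partners form. From that zero the calculation finds a 25.7 kcal/mol barrier in electronic energy above the complex of the two partners at ωB97M-V/def2-TZVP//B3LYP-D3(BJ)/def2-SVP in the gas phase. Counted from the complex of the two partners the barrier in electronic energy at B3LYP-D3(BJ)/def2-SVP in the gas phase is 6.7 kcal/mol higher than counted from the separated molecules. One caution: in a basis of this size each partner borrows the other's basis functions once the two are close, which lowers the complex and the transition state by a few kcal/mol against the separated molecules (basis-set superposition). The same zero carries a 29.8 kcal/mol barrier in free energy (harmonic, 1 M) above the complex of the two partners at ωB97M-V/def2-TZVP//B3LYP-D3(BJ)/def2-SVP in the gas phase.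

The path ends at the bicyclic product. Its two end minima show a 5.3 kcal/mol reaction energy in electronic energy between the minima at the two ends of the path at ωB97M-V/def2-TZVP//B3LYP-D3(BJ)/def2-SVP in the gas phase. The geometry method assigns them a 12.9 kcal/mol reaction energy in electronic energy between the minima at the two ends of the path at B3LYP-D3(BJ)/def2-SVP in the gas phase. The relaxed molecules show a 0.1 kcal/mol reaction energy in electronic energy between the separate, relaxed molecules of the two sides at ωB97M-V/def2-TZVP//B3LYP-D3(BJ)/def2-SVP in the gas phase. The blind forecast of -5.0 kcal/mol for the reaction energy in electronic energy between the separate, relaxed molecules of the two sides at ωB97M-V/def2-TZVP//B3LYP-D3(BJ)/def2-SVP in the gas phase was 5.1 kcal/mol too low.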